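Two bonds change in `Brc1c(Br)c(n(c1Br)C)-c1cc(cc(Br)[c:7]1[O-:6])Br.C[CH2:3][Br:9]>>Cn1c(c(Br)c(Br)c1Br)-c1[c:7]([O:6][CH2:3]C)c(Br)cc(Br)c1.[Br-:9]`: O6-C3 forms and C3-Br9 breaks. The drawing shows an SN2 attack on an alkyl halide by an aryloxide. O6 of the substrate carries the formal negative charge and is bonded to C7 of a benzene ring. The two ring carbons next to C7 bear a bromine atom and a pyrrole ring, which has a methyl group on its nitrogen and three bromine atoms on its carbons. The second bromine of the benzene ring stands opposite C7. C3 of the bromoethane is a methylene carbon bearing a methyl group and Br9. On the product side, O6 is bonded to C7 and C3, and Br9 stands alone as a bromide ion with the negative charge. The drawing leaves questions open. What are the lengths of the two reacting bonds at the transition state? Which partner gives up electrons there? How high does the barrier lie, and where does the step end?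

The calculation gives the bromoethane a C3-Br9 distance of 1.98 Å in the path's first minimum, and the saddle point shows lengths of 2.04 Å for O6-C3 and 2.48 Å for C3-Br9 at the transition state. The new bond has an O6-C3 separation of 1.46 Å at the path's end. In what follows, GFN2-xTB yielded charges and Wiberg bond orders. What are the bond orders at the saddle point? Here the calculation returns O6-C3 with a bond order of 0.29 at the saddle point, C3-Br9 with a bond order of 0.54 and C7-O6 with a bond order of 1.37. As for electrons, the substrate has given up charge at the saddle point, and the bromoethane has taken up charge at the transition state.

What is the barrier? Both energies and geometries are those of OrbMol v2 (a neural network potential). Throughout, gas-phase free energy (Grimme's treatment of low modes, at 298 K and 1 atm) is meant, counted from the separate molecules, unless said otherwise. The calculation assigns the step a 21.9 kcal/mol barrier. Where does the step end? The step as drawn has a reaction energy that comes to 9.6 kcal/mol between the separated, relaxed molecules of both sides. The path was followed from one initial conformer. The potential mimics ωB97M-V with def2-TZVPD. In a polar solvent, which stabilises the halide ion, such an alkylation as a rule runs downhill; the uphill reaction energy holds for the gas phase.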